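Read from `[CH:6]#[N+:8][CH2-:5].COC(=O)CC[C:4]#[CH:3]>>COC(=O)CC[C:4]1=[CH:3][CH2:5][N:8]=[CH:6]1`, the bonds to be made are C6-C4 and C5-C3. The step drawn here, read from left to right, is a 1,3-dipolar cycloaddition of a nitrile ylide to an alkyne. The ylide `[CH:6]#[N+:8][CH2-:5]` is a chain of three heavy atoms: C6 carries one hydrogen and is joined by a triple bond to N8, which bears the formal positive charge, and N8 is singly bonded to C5, a methylene carbon with the formal negative charge. The partner `COC(=O)CC[C:4]#[CH:3]` is a terminal alkyne: C3 carries one hydrogen, and C4 carries a chain of two methylene groups that ends in a methyl ester. The product `COC(=O)CC[C:4]1=[CH:3][CH2:5][N:8]=[CH:6]1` is a neutral molecule with a five-membered ring of four carbons and one nitrogen. C6-C4 forms between the hydrogen-bearing end of the ylide and the substituted alkyne carbon, and C5-C3 forms between the methylene end of the ylide and the terminal alkyne carbon. C4-C3, drawn triple in the alkyne, is drawn double in the ring, where C4 has three carbon neighbours. Between N8 and C6, the triple bond of the ylide is drawn as a double bond. No drawn bond breaks, and both formal charges are gone. The energies are electronic, in the gas phase; each reaction energy is taken between the separate, relaxed molecules of the two sides; one set of geometries, optimised at B3LYP-D3(BJ)/def2-SVP, serves both levels. This step's reaction energy reads -92.6 kcal/mol at B3LYP-D3(BJ)/def2-SVP and -94.8 kcal/mol at ωB97M-V/def2-TZVP; the shift is -2.2 kcal/mol. Within the class, over 296 counted steps, the median shift is -2.9 kcal/mol, with eight of ten between -4.5 kcal/mol and -2.2 kcal/mol; among those counted, this step lies at the upper end of that span. With a further step of this class in hand, the reaction energy at ωB97M-V/def2-TZVP is estimated as the one at B3LYP-D3(BJ)/def2-SVP less 2.9 kcal/mol, give or take 1.6 kcal/mol, as far as that span reaches from the median; the margin tells how well the one level can stand in for the other in this class, not how accurate either is. Applied to this step, the rule turns -92.6 kcal/mol into -95.5 kcal/mol (less 2.9 kcal/mol), where ωB97M-V/def2-TZVP gives -94.8 kcal/mol, 0.7 kcal/mol away, inside the margin.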